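The bonds to make and break in `CC(=O)OC[C@@:9]1([Se@:3](C)=[O:4])CCC[CH2:6]1>>CC(=O)OC[C:9]1=[CH:6]CCC1.C[Se:3][OH:4]` are these: H6-O4 forms, while H6-C6 and C9-Se3 break. The step drawn here, read from left to right, is a selenoxide syn elimination.

The reactant is built on a five-membered carbon ring. One ring carbon, C9, carries no hydrogen: besides its two ring neighbours it holds a methylene arm that ends in an acetate ester, and it holds Se3. That selenium bears a methyl group and O4, and the selenium-oxygen link is drawn as a double bond. C6 is the ring neighbour of C9 on one side, a methylene carbon with H6 and one further hydrogen. Stereo marks stand at C9 and at Se3. On the right of the arrow are two molecules. H6 passes from C6 to O4, and Se3 leaves the ring carbon and takes its methyl group and O4 along. The ring product is `CC(=O)OC[C:9]1=[CH:6]CCC1`. In it C6-C9 rises to a double bond, C6 carries one hydrogen, and C9 carries the ester arm. The other product is `C[Se:3][OH:4]`, with Se3 between the methyl group and a hydroxyl group made of O4 and the former H6, and the selenium-oxygen link is drawn single. Neither product has a stereo mark.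

The comparison is of electronic energies in the gas phase; one set of geometries, optimised at B3LYP-D3(BJ)/def2-SVP, serves both levels; by reaction energy is meant the difference between the separate, relaxed molecules of the two sides. The reaction energy of this step is -7.7 kcal/mol at B3LYP/def2-SVP, 3.4 kcal/mol at B3LYP-D3(BJ)/def2-SVP; the shift is +11.1 kcal/mol; so the reaction energy changes sign with the level. In this class, with 99 steps counted, shifts run from +6.4 kcal/mol to +11.7 kcal/mol in eight cases of ten, with a median of +8.2 kcal/mol; this step is among those counted and lies inside that span. As to a further step of the class, the estimate of the reaction energy at B3LYP-D3(BJ)/def2-SVP is the value at B3LYP/def2-SVP plus 8.2 kcal/mol, with a margin of 3.5 kcal/mol (how far the span above reaches from its median); it is the shift's spread that the margin measures: how near either level comes to the true value is another matter. This step by the rule: -7.7 kcal/mol plus 8.2 kcal/mol comes to 0.5 kcal/mol; the calculation at B3LYP-D3(BJ)/def2-SVP has 3.4 kcal/mol; 2.9 kcal/mol apart, inside the margin.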